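In `COC[C@@]1(C)C[C@@H:3]2[N:7]=[N:4][C@@:5]1(C)[N:1]=[N:9]2>>COC[C@@]1(C)C[CH:3]=[N:7][N:4]=[C:5]1C.[N:9]#[N:1]`, what becomes of C5-N1 and N9-C3?

As drawn, from left to right, this step is a retro-Diels-Alder loss of dinitrogen from the bicyclic adduct of an azine and an alkene.

C5-N1 and N9-C3 both break. The reactant `COC[C@@]1(C)C[C@H:3]2[N:9]=[N:1][C@:5]1(C)[N:4]=[N:7]2` is bicyclic, with C3 and C5 as its bridgeheads. Three bridges of two atoms each join them: N7 with N4, N1 with N9, and a methylene carbon with a ring carbon that carries a methyl group and a methoxymethyl group. The methylene carbon is bonded to C3, and the substituted ring carbon to C5. C3 carries one hydrogen, and C5 carries a methyl group. Breaking C5-N1 and N9-C3 frees N1 and N9 as dinitrogen, `[N:9]#[N:1]`, in which N1-N9 is a triple bond; the reactant has it drawn as a double bond. The other product is `COC[C@@]1(C)C[CH:3]=[N:7][N:4]=[C:5]1C`, a six-membered ring with two neighbouring nitrogens. In that ring C3-N7 rises to a double bond and C5-N4 rises to a double bond, while N7-N4 drops to a single bond. The product side holds no bond between atoms that were unbonded in the reactant.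

The geometries come from B3LYP-D3(BJ)/def2-SVP and stay the same at both levels; the energies are electronic, in the gas phase; reaction energies are differences between the separate, relaxed molecules of the two sides. This step's reaction energy is -33.5 kcal/mol at B3LYP-D3(BJ)/def2-SVP and -36.6 kcal/mol at ωB97M-V/def2-TZVP: a shift of -3.1 kcal/mol. Among the 538 steps counted for this class, shifts run from -3.6 kcal/mol to -2.4 kcal/mol in eight cases of ten, with a median of -3.1 kcal/mol; this step is among those counted and lies inside that span. Given a further step of the class, its reaction energy at B3LYP-D3(BJ)/def2-SVP less 3.1 kcal/mol stands for the one at ωB97M-V/def2-TZVP, usually to within 0.7 kcal/mol, that span's farthest reach from its median; the margin is on the shift between the two levels alone, not on how accurate either level is. On this step -33.5 kcal/mol less 3.1 kcal/mol gives -36.6 kcal/mol, which is the value computed at ωB97M-V/def2-TZVP to the tenth.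

How often such an estimate holds was counted on some computed cases of the class; for further cases it may hold less often.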